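`Clc1ccc([N:8]=[N+:6]=[N-:2])cc1.N#C[C:9](C#N)=[CH2:5]>>N#C[C:9]1(C#N)[N:8](c2ccc(Cl)cc2)[N:6]=[N:2][CH2:5]1`

`C[Si](C)(C)[N:8]=[N+:6]=[N-:2].N#C[C:9](C#N)=[CH2:5]>>C[Si](C)(C)[N:8]1[N:6]=[N:2][CH2:5][C:9]1(C#N)C#N`

One class holds both reactions shown: taken from left to right as drawn, either one is a 1,3-dipolar cycloaddition of an azide to an alkene.

The 4-chlorophenyl member and the trimethylsilyl member have one alkene in common on the left-hand side: C9 carries two cyano groups, and C5 is a methylene end. Its partner in each member is an azide, a chain of three nitrogen atoms running N8, N6, N2, with a positive formal charge on N6 and a negative formal charge on N2. The right-hand side of each member is a single molecule, built around a five-membered ring of three nitrogen atoms and two carbon atoms, closed in the sequence N8, N6, N2, C5, C9. Two bonds form in both members: N8-C9 and N2-C5. The double bonds drawn for N8-N6 and C9-C5 each drop to a single bond. No link between two atoms of the left-hand side is lost altogether, and the formal charges on N6 and N2 are gone from the right-hand side.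

The one changed group stands on N8, an atom whose bonds change, on both sides of each reaction. In the 4-chlorophenyl member, N8 is bonded to a carbon atom of a benzene ring, and chlorine sits further off, on the ring carbon opposite. In the trimethylsilyl member, N8 is bonded to a silicon atom bearing three methyl groups. On the left-hand side, N8 is the end of the azide chain carrying this group; on the right-hand side, N8 is a ring atom bonded to N6 and C9 as well as to this group.

A reaction energy is, for both members, the difference between the separate, relaxed molecules of the two sides, left-hand side subtracted from right-hand side; only the level changes; the reaction energies stay electronic and in the gas phase; lower means further towards the negative; at 1.0 kcal/mol or less apart, two reaction energies are too close to call; the same structures, those optimised at B3LYP-D3(BJ)/def2-SVP, are used at both levels.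

Taken at B3LYP/def2-SVP, the reaction energy is -7.8 kcal/mol in the 4-chlorophenyl member's case and -5.8 kcal/mol in the trimethylsilyl member's; the two differ by 2.0 kcal/mol, with the 4-chlorophenyl member the lower.

At B3LYP-D3(BJ)/def2-SVP the reaction energy of the 4-chlorophenyl member is -16.1 kcal/mol and that of the trimethylsilyl member -15.4 kcal/mol; the two differ by 0.7 kcal/mol: too close to call.

The difference, the trimethylsilyl member's reaction energy less the 4-chlorophenyl member's, is itself a reaction energy: that of a formal exchange, the trimethylsilyl member's reaction run forwards and the 4-chlorophenyl member's run backwards.

As the level changes, the 4-chlorophenyl member's reaction energy shifts by -8.3 kcal/mol, the trimethylsilyl member's by -9.6 kcal/mol; with its sign, the difference is +2.0 kcal/mol before and +0.7 kcal/mol after the change, 1.3 kcal/mol apart.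

Within the class (490 counted pairs from 505 reactions), a reaction energy shifts by 7.2 kcal/mol in the median, a difference by 0.7 kcal/mol (sizes only); eight in ten differences change by 1.2 kcal/mol at most; ranking is possible at B3LYP/def2-SVP for 353 pairs: at B3LYP-D3(BJ)/def2-SVP the ranking comes out the same in 310, opposite in none, too close to call in 43; that count includes this pair.

For one more pair from the class, carry the difference at B3LYP/def2-SVP over unchanged; eight times out of ten the difference at B3LYP-D3(BJ)/def2-SVP lies within 1.2 kcal/mol of that; the lower member stays the lower in 310 of 353 pairs that can be ranked; the 0.7 kcal/mol of a difference compares with 7.2 kcal/mol for a reaction energy on its own: at least double; agreement between the two settings is counted; the accuracy of either level is a separate matter.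

Held against that rule, this pair's difference changes by 1.3 kcal/mol, outside the rule's 1.2 kcal/mol; and a ranking is possible at B3LYP/def2-SVP (the 4-chlorophenyl member lower) but not at B3LYP-D3(BJ)/def2-SVP.

How often such an estimate holds was counted on some computed cases of the class; for further cases it may hold less often.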